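In `c1cc(-c2cc[c:5]([N:3]=[N+:1]=[N-:6])[n:9]c2)ccn1>>c1cc(-c2cc[c:5]3[n:3][n:1][n:6][n:9]3c2)ccn1`, the bond to be made is N9-N6, and no bond has to be broken. Further bonds change along the way: C5-N3 gains double-bond character, and N1-N3 and N1-N6, drawn as double bonds in the azide chain, end up as aromatic ring bonds. As drawn, from left to right, this step is an azide-tetrazole ring closure.

The structures show how this comes about. The chain N3, N1, N6 is attached to C5, and C5 is bonded to the ring nitrogen N9. As drawn, N1 carries a formal positive charge and the terminal atom N6 a formal negative one. Joining N6 to N9 closes a five-membered ring of C5, N3, N1, N6 and N9, fused to the six-membered ring through the bond between C5 and N9. N9 has two neighbours in the reactant and three in the product. The second pyridine ring, linked to the first through a carbon-carbon bond, holds none of the reacting atoms.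

The saddle point and the minima on both sides were optimised at B3LYP-D3(BJ)/def2-SVP in the gas phase, and every other level here is a single point on those geometries. What happens to the barrier when the level is changed? Which way does each change take it, and by how much? How high is the saddle point at each level?

Throughout, unless something else is named, an energy here is an electronic energy at B3LYP-D3(BJ)/def2-SVP in the gas phase, and a barrier is counted from the reactant at its lowest located minimum. Take the change of basis set with the functional kept: in electronic energy in the gas phase, the change from B3LYP-D3(BJ)/def2-SVP to B3LYP-D3(BJ)/6-31G(d)//B3LYP-D3(BJ)/def2-SVP lowers the barrier, counted from the reactant at its lowest located minimum, by 2.8 kcal/mol. A second functional enters next, on the basis set of that single point: in electronic energy in the gas phase, the change from B3LYP-D3(BJ)/def2-SVP to M06-2X/6-31G(d)//B3LYP-D3(BJ)/def2-SVP moves the barrier, counted from the reactant at its lowest located minimum, by 0.6 kcal/mol, which counts as about the same. The last single point keeps the second functional and changes its basis set: in electronic energy in the gas phase, the change from B3LYP-D3(BJ)/def2-SVP to M06-2X/def2-TZVP//B3LYP-D3(BJ)/def2-SVP raises the barrier, counted from the reactant at its lowest located minimum, by 3.0 kcal/mol.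

The barriers themselves come in the same order. The optimisation yields a barrier in electronic energy above the reactant at its lowest located minimum at B3LYP-D3(BJ)/def2-SVP in the gas phase that comes to 20.9 kcal/mol. The first single point returns a barrier in electronic energy above the reactant at its lowest located minimum at B3LYP-D3(BJ)/6-31G(d)//B3LYP-D3(BJ)/def2-SVP in the gas phase that comes to 18.1 kcal/mol. The second single point returns a barrier in electronic energy above the reactant at its lowest located minimum at M06-2X/6-31G(d)//B3LYP-D3(BJ)/def2-SVP in the gas phase that comes to 21.5 kcal/mol. The third single point returns a barrier in electronic energy above the reactant at its lowest located minimum at M06-2X/def2-TZVP//B3LYP-D3(BJ)/def2-SVP in the gas phase that comes to 23.9 kcal/mol.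

The two ends of the step pose a separate question: how does the fused product `c1cc(-c2ccc3nnnn3c2)ccn1` stand against the open azide `[N-]=[N+]=Nc1ccc(-c2ccncc2)cn1`? For these two minima, the optimisation yields a reaction energy in electronic energy between the separate, relaxed molecules of the two sides at B3LYP-D3(BJ)/def2-SVP in the gas phase that comes to 2.3 kcal/mol. The first single point returns a reaction energy in electronic energy between the separate, relaxed molecules of the two sides at B3LYP-D3(BJ)/6-31G(d)//B3LYP-D3(BJ)/def2-SVP in the gas phase that comes to -1.1 kcal/mol. The second single point returns a reaction energy in electronic energy between the separate, relaxed molecules of the two sides at M06-2X/6-31G(d)//B3LYP-D3(BJ)/def2-SVP in the gas phase that comes to -4.1 kcal/mol. The third single point returns a reaction energy in electronic energy between the separate, relaxed molecules of the two sides at M06-2X/def2-TZVP//B3LYP-D3(BJ)/def2-SVP in the gas phase that comes to -1.2 kcal/mol.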